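`C[C:7]#[N+:4][S-:5].C[C:9](C)=[CH:2]CC#N>>C[C:7]1=[N:4][S:5][C:9](C)(C)[C@@H:2]1CC#N`

`C[C:7]#[N+:4][S-:5].C[C:9](C)=[CH:2]c1ccco1>>C[C:7]1=[N:4][S:5][C:9](C)(C)[C@H:2]1c1ccco1`

Each of the two reactions drawn here, read from left to right, is a 1,3-dipolar cycloaddition of a nitrile sulfide to an alkene.

In the cyanomethyl member and the 2-furyl member alike, the nitrile sulfide is the same molecule: C7 bears a methyl group and is triply bonded to N4, and N4 is bonded to S5, with a formal positive charge on N4 and a formal negative charge on S5. Its partner in each case is a trisubstituted alkene. The double bond of that alkene joins C9, which bears two methyl groups, to C2, which bears one hydrogen and the varied group. Two bonds form: C7-C2 and S5-C9. No bond is drawn as breaking. C2-C9 drops to a single bond, and C7-N4 is drawn as a double bond in the products. The group changed from one member to the other is the substituent on C2, an atom of the new C7-C2 bond. The cyanomethyl member has a methylene carbon there, carrying a cyano group; the 2-furyl member has a furan ring, joined through the carbon next to its oxygen. Each product contains a five-membered ring. Its ring atoms are C7, N4, S5, C9 and C2, with the varied group on C2.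

Two barriers that lie 1.0 kcal/mol or less apart count as too close to call; the two barriers have the same kind of zero: the separated molecules; the kind of energy and the medium stay the same throughout: electronic energy, in the gas phase; the energies at both levels rest on the geometries optimised at B3LYP-D3(BJ)/def2-SVP.

At B3LYP-D3(BJ)/def2-SVP, the cyanomethyl member has a barrier of 5.7 kcal/mol and the 2-furyl member one of 7.6 kcal/mol; the cyanomethyl member's is the lower by 1.9 kcal/mol.

The cyanomethyl member comes to a barrier of 9.0 kcal/mol at B3LYP-D3(BJ)/def2-TZVP, the 2-furyl member to one of 10.3 kcal/mol: the cyanomethyl member has the lower barrier, by 1.3 kcal/mol.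

From B3LYP-D3(BJ)/def2-SVP to B3LYP-D3(BJ)/def2-TZVP the cyanomethyl member's barrier moves by +3.3 kcal/mol and the 2-furyl member's by +2.7 kcal/mol; the 2-furyl member's barrier less the cyanomethyl member's makes a gap of +1.9 kcal/mol before the change and of +1.3 kcal/mol after, a move of 0.6 kcal/mol.

Among 522 counted pairs that 364 reactions of the class form, a gap moves by 0.4 kcal/mol in the median where a barrier moves by 2.7 kcal/mol (sizes alone), and by 0.8 kcal/mol or less in eight pairs of ten; among the 284 pairs with a called gap at B3LYP-D3(BJ)/def2-SVP the order is the same at B3LYP-D3(BJ)/def2-TZVP for 254, the other way round for none and too close to call for 30; this pair is one of those counted.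

When a further pair of the class is taken up, the estimate of the gap at B3LYP-D3(BJ)/def2-TZVP is the gap at B3LYP-D3(BJ)/def2-SVP, to within 0.8 kcal/mol in eight cases of ten; against a gap's 0.4 kcal/mol, a barrier's own median move is 2.7 kcal/mol: twice as much or more; the 0.8 kcal/mol comes from the spread of the gaps' moves and says nothing of the error of either level.

The gap of this pair moves by 0.6 kcal/mol, which lies within the 0.8 kcal/mol that covers eight cases of ten; the cyanomethyl member has the lower barrier at B3LYP-D3(BJ)/def2-SVP and at B3LYP-D3(BJ)/def2-TZVP alike: the order holds.

How often such an estimate holds was counted on some computed cases of the class; for further cases it may hold less often.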